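`C[CH2:3][OH:9].CC(C)[N:2]=[CH2:7]`

What does swapping the isopropyl group on N2 for a 3,5-difluorophenyl group do to this hydrogen transfer?

That swap is the one change between the two reactions. Here is the isopropyl reaction as drawn: `C[CH2:3][OH:9].CC(C)[N:2]=[CH2:7]>>C[CH:3]=[O:9].CC(C)[NH:2][CH3:7]`. The alcohol `C[CH2:3][OH:9]` is the same in both; its partner is `[CH2:7]=[N:2]C(C)C` in one member and `[CH2:7]=[N:2]c1cc(F)cc(F)c1` in the other. Now read the bonds off the drawing. H9-N2 and H3-C7 form, O9-H9 and H3-C3 break, C3-O9 rises to a double bond and C7-N2 drops to a single bond. The varied group sits directly on N2, an atom that gains a bond.

Two things are open. How high is the barrier in each member? And where do the two transition states differ?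

For the energies, one convention applies: unless something else is named, an energy here is an electronic energy at ωB97M-V/def2-TZVP on geometries from B3LYP-D3(BJ)/def2-SVP in the gas phase and a barrier is counted from the separated molecules. Going from the isopropyl member to the 3,5-difluorophenyl member lowers the barrier in electronic energy above the separated molecules at ωB97M-V/def2-TZVP//B3LYP-D3(BJ)/def2-SVP in the gas phase by 1.7 kcal/mol, from 28.7 kcal/mol to 27.0 kcal/mol.

Now the transition states, and for these, the charges are IAO charges and the bond orders are of Wiberg's kind, in the IAO basis, at B3LYP-D3(BJ)/def2-SVP. The transition state is central in both members.

Begin at the atom that carries the group. How long is H9-N2 in each member? H9-N2 at the transition state of the isopropyl member, 1.15 Å, is shorter than that bond at the transition state of the 3,5-difluorophenyl member, 1.19 Å. H9 starts out on O9, and the next bond to ask about is O9-H9. O9-H9 at the transition state of the isopropyl member, 1.36 Å, is longer than that bond at the transition state of the 3,5-difluorophenyl member, 1.28 Å. H3 ends up on C7, the neighbour of N2. What does H3-C7 look like? H3-C7 at the transition state of the isopropyl member, 1.54 Å, is longer than that bond at the transition state of the 3,5-difluorophenyl member, 1.50 Å. And the remaining atoms and the breaking bond at C3? The two members are about the same in the H3-C3 distance, the charge on H3, the charge on C3, the charge on H9, the charge on C7 and the charge on N2, all at the transition state. On O9, the isopropyl member has a charge of -0.54 e on O9 at the transition state of the isopropyl member, and the 3,5-difluorophenyl member has a charge of -0.52 e on O9 at the transition state of the 3,5-difluorophenyl member.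

How evenly do the bonds change within each member? Take the isopropyl member: at the transition state of the isopropyl member, H9-N2 is further along than H3-C7, and H3-C3 and H3-C7 are about equally far along at the transition state of the isopropyl member. O9-H9 and H9-N2 are about equally far along at the transition state of the isopropyl member. Turning to the 3,5-difluorophenyl member, at the transition state of the 3,5-difluorophenyl member, H3-C7 is less advanced than H9-N2, and H3-C3 and H3-C7 are about equally far along at the transition state of the 3,5-difluorophenyl member. O9-H9 and H9-N2 are about equally far along at the transition state of the 3,5-difluorophenyl member.

Where does each step end? The reaction energy in electronic energy between the separate, relaxed molecules of the two sides at ωB97M-V/def2-TZVP//B3LYP-D3(BJ)/def2-SVP in the gas phase for the 3,5-difluorophenyl member, -13.6 kcal/mol, is lower than that for the isopropyl member, -7.8 kcal/mol. Beside the opening pair of barriers stands a second pair: the barrier in electronic energy above the separated molecules at B3LYP-D3(BJ)/def2-SVP in the gas phase for the 3,5-difluorophenyl member, 15.7 kcal/mol, is lower than that for the isopropyl member, 17.3 kcal/mol.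

And the distances at the transition state: does O9-H9 go along with the barrier?

In this pair the lower barrier in electronic energy above the separated molecules at ωB97M-V/def2-TZVP//B3LYP-D3(BJ)/def2-SVP in the gas phase goes with the shorter O9-H9 distance at the transition state.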